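`C[C:5]#[N+:8][N-:6]c1ccccc1.CS[C:9]#[C:3]C`

As drawn, a methyl group sits on C5 and a phenyl ring on N6 of the first molecule, while a methylthio group sits on C9 and a methyl group on C3 of the second: `C[C:5]#[N+:8][N-:6]c1ccccc1.CS[C:9]#[C:3]C>>CS[c:9]1[n:6](-c2ccccc2)[n:8][c:5](C)[c:3]1C`. As drawn, from left to right, this step is a 1,3-dipolar cycloaddition of a nitrile imine to an alkyne.

The nitrile imine `C[C:5]#[N+:8][N-:6]c1ccccc1` has C5, N8 and N6 in an open chain. C5 is joined to N8 by a triple bond, and N8 is joined to N6 by a single bond. N8 bears a formal positive charge and N6 a formal negative charge, and the two charges cancel over the molecule. The alkyne `C[C:3]#[C:9]SC` has a triple bond between C9 and C3, and its two ends carry different groups: sulfur stands on C9, and a methyl carbon stands on C3. None of the five atoms C5, N8, N6, C9 and C3 carries a hydrogen.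

Two bonds form between the molecules, and none breaks. The new bond C5-C3 joins the methyl-bearing carbon of the nitrile imine to the methyl-bearing carbon of the alkyne. The new bond N6-C9 joins the phenyl-bearing nitrogen to the carbon that bears the methylthio group. N8 forms no new bond. C5-N8 and C3-C9 remain as bonds, and neither is a triple bond in the product. The formal charges on N8 and N6 are absent there.

The product `CS[c:9]1[c:3](C)[c:5](C)[n:8][n:6]1-c1ccccc1` holds one new five-membered ring of three carbons and two adjacent nitrogens. In it N6 bears the phenyl ring, C9 the methylthio group, C3 and C5 a methyl group each, and N8 no substituent.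

In this class two molecules meet at the saddle point; level, geometries and harmonic frequencies: B3LYP-D3(BJ)/def2-SVP, gas phase; both barriers count from the separated molecules. Zero-point energy is what a molecule's vibrations keep at absolute zero; a barrier takes in its change from starting point to saddle point. A correction of +0.8 kcal/mol leads from 4.3 kcal/mol in electronic energy to 5.1 kcal/mol with zero-point energy. Four in five of 108 counted reactions of the class show a correction from +0.5 kcal/mol to +1.1 kcal/mol, median +0.8 kcal/mol. Among these reactions a correction of +0.8 kcal/mol brought the electronic barrier to the one with zero-point energy, within a margin of 0.3 kcal/mol, in at least four cases in five. Here: 4.3 kcal/mol plus 0.8 kcal/mol makes 5.1 kcal/mol, against 5.1 kcal/mol computed: 0.0 kcal/mol apart, inside the margin.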